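Formyl member: `CO[C:1]1=[C:2](C=O)[C@H:9]2CC[C@@H:8]1[C:6]2=[O:4]>>CO[C:1]1=[CH:8]CC[CH:9]=[C:2]1C=O.[C-:6]#[O+:4]`. 1,3-dioxolan-2-yl member: `CO[C:1]1=[C:2](C2OCCO2)[C@H:9]2CC[C@@H:8]1[C:6]2=[O:4]>>CO[C:1]1=[CH:8]CC[CH:9]=[C:2]1C1OCCO1.[C-:6]#[O+:4]`. The two reactions drawn here belong to one class: read from left to right, each is a cheletropic loss of carbon monoxide from a cyclic ketone to a diene.

One swap separates the two structures: the formyl member has a formyl group on C2, and the 1,3-dioxolan-2-yl member has a 1,3-dioxolan-2-yl group there. That second group is a five-membered ring of three carbons and two oxygens, attached through the carbon between the two oxygens. Everything else in the two reactants is identical, so one description does for both.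

Each reactant is a bridged bicyclic ketone: a six-membered carbon ring spanned by a one-carbon carbonyl bridge. The bridge carbon is C6, double-bonded to O4 and bonded to both bridgeheads, C8 and C9. C1 and C2 share the ring's double bond. C1 carries a methoxy group and is bonded to C8, while C2 is bonded to C9. Two methylene groups link C8 and C9 to close the ring.

In both reactions two bonds break, C9-C6 and C8-C6, and no bond forms between atoms that were unbonded. C9-C2 and C1-C8 each rise to a double bond, and C2-C1 drops to a single bond. C6-O4, drawn double in the ketone, is drawn triple in the carbon monoxide.

Note where the swapped group sits: directly on C2, an atom of the changing ring double bonds, and next to C9, a bridgehead that parts from C6. Its own bond to C2 stays intact.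

Products: carbon monoxide, plus a cyclohexadiene with the methoxy group on C1 and the formyl or 1,3-dioxolan-2-yl group on C2.

A barrier means, for both members, the height above the reactant at its lowest located minimum; a gap is called only where it is larger than 1.0 kcal/mol; the energies at both levels rest on the geometries optimised at B3LYP-D3(BJ)/def2-SVP; the kind of energy and the medium stay the same throughout: electronic energy, in the gas phase.

For the formyl member the barrier at B3LYP-D3(BJ)/def2-SVP is 35.2 kcal/mol, for the 1,3-dioxolan-2-yl member it is 34.9 kcal/mol, a gap of 0.3 kcal/mol: too close to call.

The barriers at ωB97M-V/def2-TZVP are 36.8 kcal/mol for the formyl member and 38.3 kcal/mol for the 1,3-dioxolan-2-yl member; the formyl member's is the lower by 1.5 kcal/mol.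

Between B3LYP-D3(BJ)/def2-SVP and ωB97M-V/def2-TZVP the two barriers move by +1.6 kcal/mol (the formyl member) and +3.4 kcal/mol (the 1,3-dioxolan-2-yl member); the gap, the 1,3-dioxolan-2-yl member's barrier less the formyl member's, goes from -0.3 kcal/mol to +1.5 kcal/mol: a move of 1.8 kcal/mol.

Among 320 counted pairs that 264 reactions of the class form, the same change of level moves a barrier by 2.5 kcal/mol in the median and a pair's gap by 0.4 kcal/mol, sizes without sign; eight of ten gaps move by 0.8 kcal/mol or less; among the 131 pairs with a called gap at B3LYP-D3(BJ)/def2-SVP the order is the same at ωB97M-V/def2-TZVP for 107, the other way round for none and too close to call for 24; the count holds this pair too.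

As for a further pair of this class, carry the gap over from B3LYP-D3(BJ)/def2-SVP to ωB97M-V/def2-TZVP unchanged and allow 0.8 kcal/mol, which covers eight cases of ten; a barrier by itself moves by 2.5 kcal/mol in the median, at least twice as far as a gap (0.4 kcal/mol); these numbers leave aside how near either level comes to the truth.

This pair's own move of the gap, 1.8 kcal/mol, lies beyond the 0.8 kcal/mol of eight in ten; at B3LYP-D3(BJ)/def2-SVP the two are too close to call; at ωB97M-V/def2-TZVP the formyl member has the lower barrier.

How often such an estimate holds was counted on some computed cases of the class; for further cases it may hold less often.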